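Which bonds have to be made and broken, atom by atom, in `[N-:7]=[N+:1]=[O:2].CC(=O)OC[C:3]1=[CH:8]CCC1>>CC(=O)OC[C@:3]12CCC[C@H:8]1[N:7]=[N:1][O:2]2`?

As drawn, from left to right, this step is a 1,3-dipolar cycloaddition of nitrous oxide to an alkene.

The two bonds to be made are O2-C3 and N7-C8. On the other side of the ledger, O2-N1 drops to a single bond and C3-C8 drops to a single bond. N7-N1 is drawn as a double bond on both sides of the arrow. All connections present in the two molecules remain in the product.

What does each molecule bring to these bonds? Nitrous oxide, `[N-:7]=[N+:1]=[O:2]`, is a chain of three atoms, N7, N1 and O2, joined by two double bonds as drawn. N7 carries a formal negative charge, N1 a formal positive charge, and O2 none. The two ends of the chain, N7 and O2, are the atoms that take new partners; N1 in the middle takes none.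

The alkene, `CC(=O)OC[C:3]1=[CH:8]CCC1`, is a ring of five carbon atoms with one double bond, C3-C8. The other three ring atoms are methylene groups, and they link C8 back round to C3. C8 bears one hydrogen. C3 bears no hydrogen; it carries a methylene group outside the ring, and through this group's oxygen an ester group of acetic acid hangs on the ring. None of the atoms of that arm is a reacting atom.

Which end of the chain goes to which alkene carbon? As drawn, O2 goes to C3, the carbon with the ester arm, and N7 goes to C8, the carbon with the hydrogen.

What is new in the product, `CC(=O)OC[C@:3]12CCC[C@H:8]1[N:7]=[N:1][O:2]2`? It has a new ring of five atoms, C3, C8, N7, N1 and O2, fused to the carbon ring along C3-C8. C3 now bears O2 and still has its ester arm, C8 bears N7 and its hydrogen, and both are drawn as stereocentres. O2 is singly bonded to C3 and N1, and the formal charges of nitrous oxide are gone.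

Counted from the separated molecules; in this class two molecules meet at the saddle point; all at B3LYP-D3(BJ)/def2-SVP, geometries and harmonic frequencies too, as ideal gases at 298.15 K and 1 atm each.

The Gibbs free energy of activation is the electronic barrier plus the changes in zero-point energy and thermal enthalpy, plus the entropy term, which is minus the temperature times the change in entropy.

The barrier goes from 19.5 kcal/mol in electronic energy to 32.0 kcal/mol in free energy: by +12.5 kcal/mol.

By itself the entropy term is +12.4 kcal/mol: two molecules that moved freely are one unit at the saddle point, and that motion is now vibration.

Over 76 counted reactions of the class: a median of +12.0 kcal/mol, +11.7 kcal/mol to +12.3 kcal/mol for four in five; here it lies over that range.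

Among these reactions a correction of +12.0 kcal/mol brought the electronic barrier to the one in free energy, within a margin of 0.3 kcal/mol, in at least four cases in five.

Here: 19.5 kcal/mol plus 12.0 kcal/mol makes 31.5 kcal/mol, against 32.0 kcal/mol computed: 0.5 kcal/mol apart, outside the margin.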